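`[H]/[N:4]=[N+:3](/C)[CH2-:9].C#[CH:7]`

Two bonds have to be made in this reaction, C9-H7 and N4-C7, and one bond, C7-H7, has to be broken. The partners are `[H]/[N:4]=[N+:3](/C)[CH2-:9]`, in which N3 carries a formal positive charge, a methyl group and the formally anionic methylene carbon C9, and ethyne, `C#[CH:7]`. The product is `C#[C:7][NH:4][N:3](C)[CH3:9]`. Read from the drawings, the alkyne carbon C7 gives up its hydrogen H7 to C9 and takes N4 in exchange, while the triple bond of ethyne stays where it is. In the product drawing the formal charges on N3 and C9 are gone, C9 has become a methyl carbon, and N4 still holds its own hydrogen. The reacting atoms N4, N3, C9, H7 and C7 form a ring of five atoms at the transition state.

The drawings leave several matters open. Does the attachment of N4 to C7 run alongside the transfer of H7, or do these events come in sequence? Do the loss of H7 from C7 and its arrival at C9 keep pace? Where on the path does the transition state lie, and how high is it? The case is followed here from the reactant end to the product end, and only what the calculation shows at given points is claimed.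

Two conventions are needed for that: by bond order is meant the Wiberg bond order in the IAO basis, by charge the IAO charge, and what follows is electronic energy at B3LYP-D3(BJ)/def2-SVP in the gas phase wherever nothing else is named, with each barrier counted from the complex of the two partners.

On the reactant side the things to look at are the gap between N4 and C7, the gap between C9 and H7, and the state of the bond that still holds H7 on the alkyne. In the computed path, 25% into the stretch of the path in which the bonds change, the electronic energy at B3LYP-D3(BJ)/def2-SVP in the gas phase stands at 18.9 kcal/mol above the complex of the two partners; C9-H7 is 2.01 Å long (bond order 0.09), N4-C7 is 2.04 Å long (0.26), C7-H7 is 1.11 Å long (0.86).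

The matter of sequence can be taken up next. For the nitrogen-carbon bond against the hydrogen transfer, along the path N4-C7 changes before C7-H7, and along the path C9-H7 lags behind N4-C7. For the two ends of the hydrogen transfer, along the path C7-H7 and C9-H7 change together. As to the overall form, the path has a single stage.

The location of the top is the next question. According to the calculation, the transition state comes at 56% of the stretch of the path in which the bonds change. Its height comes out as a barrier of 26.6 kcal/mol in electronic energy above the complex of the two partners at B3LYP-D3(BJ)/def2-SVP in the gas phase. On the same geometries, the second method yields a barrier of 34.9 kcal/mol in electronic energy above the complex of the two partners at ωB97M-V/def2-TZVP//B3LYP-D3(BJ)/def2-SVP in the gas phase. The two values are set side by side; which of them is the sounder estimate is a matter this case leaves open.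

What remains is the product end, where the points of interest are the place of H7 relative to C9 and C7 and the length that the link from N4 to the alkyne carbon has reached. There, 98% into the stretch of the path in which the bonds change, the electronic energy at B3LYP-D3(BJ)/def2-SVP in the gas phase stands at 12.5 kcal/mol below the complex of the two partners; C9-H7 is 1.12 Å long (bond order 0.90), N4-C7 is 1.44 Å long (1.08), C7-H7 is 2.01 Å long (0.04).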